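`CC[N:2](C)[O:6][C:7](C)(C)C`

As drawn, the nitrogen N2 bears an ethyl group, a methyl group and the oxygen O6, and O6 bears C7, the central carbon of a tert-butyl group: `CC[N:2](C)[O:6][C:7](C)(C)C>>CC[N+:2](C)([O-:6])[C:7](C)(C)C`. The steps of one class all share one pattern of changing bonds between the same elements; in this step a carbon-nitrogen bond forms and a carbon-oxygen bond breaks; the members are steps that start from one molecule, taken from two public data sets and computed anew. Membership goes by the changing bonds and by which of them share an atom, not by what else the molecule bears; the largest member has 10 non-hydrogen atoms.

What is the reactant? It is a neutral hydroxylamine ether, one molecule that holds the three reacting atoms as a chain, N2, O6 and C7. N2 carries three single bonds and no formal charge. O6 carries two single bonds, one to N2 and one to C7. C7 carries three methyl groups beside O6, and no hydrogen of its own.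

Which bonds change, and which atom do they share? C7-O6 breaks and C7-N2 forms. C7 stands in both of these bonds, while O6 and N2 each stand in one.

What is new in the product? It is an amine oxide and an isomer of the reactant. The new C7-N2 bond gives N2 a fourth single bond and a formal positive charge, and the tert-butyl group now sits on nitrogen beside the ethyl and methyl groups. O6 is left bonded to N2 alone and bears a formal negative charge.

Electronic energies in the gas phase, barriers from the minimum at the reactant end of the path; both levels on geometries from B3LYP-D3(BJ)/def2-SVP. At M06-2X/def2-TZVP this step's barrier is 77.0 kcal/mol, at ωB97M-V/def2-TZVP 74.0 kcal/mol: a move by -3.0 kcal/mol. In its class, 120 steps computed alike, the same change comes to -2.3 kcal/mol in the median and to between -3.1 kcal/mol and -0.2 kcal/mol in eight of ten: this step lies inside that span. What carries over to a next step computed alike is the barrier at M06-2X/def2-TZVP plus the class's median, with an allowance of 2.1 kcal/mol, as an estimate of the barrier at ωB97M-V/def2-TZVP: eight of ten or more of the counted steps lay inside. 3.0 kcal/mol is this step's miss with nothing added, 0.7 kcal/mol its miss with the median added (77.0 kcal/mol gives 74.7 kcal/mol, against 74.0 kcal/mol at ωB97M-V/def2-TZVP); the second is within the allowance. This step belongs to the 120 steps counted.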